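The ring in which the bonds change is the ring of five reacting atoms at the saddle point of `C[N:7]=[N+:3]=[N-:4].O=[N+]([O-])c1ccc([N:8]=[C:6]=O)cc1>>C[n:7]1[n:3][n:4][n:8](-c2ccc([N+](=O)[O-])cc2)[c:6]1=O`. On the left, the methyl group stands on N7, N7 is bonded to N3, and N3 is bonded to the terminal N4. In the other molecule, N8 carries the nitrophenyl ring and C6 carries the oxygen. As drawn, from left to right, this step is a 1,3-dipolar cycloaddition of an organic azide to an isocyanate.

Which bonds must form? N7 has to reach C6, and N4 has to reach N8. N7-C6 forms and N4-N8 forms. The product as drawn keeps the methyl group on N7, the nitrophenyl ring on N8 and the oxygen on C6.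

Where do the structures come from? The saddle point and the minima on both sides were optimised at B3LYP-D3(BJ)/def2-SVP, and every other level here is a single point on those structures.

What does the step cost at its saddle point, and what lies between its two sides? Unless something else is named, barriers are counted from the separated molecules and given in electronic energy, in the gas phase, at B3LYP-D3(BJ)/def2-SVP. The calculation assigns the step a barrier of 14.8 kcal/mol at B3LYP-D3(BJ)/def2-SVP in the gas phase, in electronic energy, above the separated molecules. Its two sides are set apart by a -30.8 kcal/mol reaction energy at B3LYP-D3(BJ)/def2-SVP in the gas phase, in electronic energy, between the separate, relaxed molecules of the two sides.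

What stands at the saddle point once the dispersion term is taken away? The single point at B3LYP/def2-SVP comes to a barrier of 20.1 kcal/mol at B3LYP/def2-SVP//B3LYP-D3(BJ)/def2-SVP in the gas phase, in electronic energy, above the separated molecules. For the two sides, the figure is a -24.9 kcal/mol reaction energy at B3LYP/def2-SVP//B3LYP-D3(BJ)/def2-SVP in the gas phase, in electronic energy, between the separate, relaxed molecules of the two sides. At B3LYP-D3(BJ)/def2-SVP, in electronic energy, the D3(BJ) dispersion term lowers the barrier, counted from the separated molecules, by 5.3 kcal/mol.

What does ωB97X-D/def2-SVP give, with the basis set unchanged? This single point yields a barrier of 15.8 kcal/mol at ωB97X-D/def2-SVP//B3LYP-D3(BJ)/def2-SVP in the gas phase, in electronic energy, above the separated molecules. The two sides of the step now stand at a -37.3 kcal/mol reaction energy at ωB97X-D/def2-SVP//B3LYP-D3(BJ)/def2-SVP in the gas phase, in electronic energy, between the separate, relaxed molecules of the two sides. Set against B3LYP-D3(BJ)/def2-SVP, ωB97X-D/def2-SVP//B3LYP-D3(BJ)/def2-SVP moves the barrier, counted from the separated molecules, by 1.0 kcal/mol: the two values count as about the same; both barriers are in electronic energy in the gas phase.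

One level remains, ωB97M-V/def2-TZVP, with its own functional and its own basis set. What does it give on the same structures? Its single point comes to a barrier of 18.3 kcal/mol at ωB97M-V/def2-TZVP//B3LYP-D3(BJ)/def2-SVP in the gas phase, in electronic energy, above the separated molecules. Between the two sides, the calculation has a -32.5 kcal/mol reaction energy at ωB97M-V/def2-TZVP//B3LYP-D3(BJ)/def2-SVP in the gas phase, in electronic energy, between the separate, relaxed molecules of the two sides. Set against B3LYP-D3(BJ)/def2-SVP, ωB97M-V/def2-TZVP//B3LYP-D3(BJ)/def2-SVP raises the barrier, counted from the separated molecules, by 3.5 kcal/mol; both barriers are in electronic energy in the gas phase.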